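I start from the drawing: `Br[C:9]([CH:3]=[CH2:2])=[CH2:6].FC(F)(F)c1ccc(C[CH:4]=[O:5])cc1>>FC(F)(F)c1ccc(C[C@@H:4]2[CH2:2][CH:3]=[C:9](Br)[CH2:6][O:5]2)cc1`.

The forecaster thought that a carbonyl group should be a poor partner for a simple diene without a Lewis acid. I set that thought aside for a moment and fix the names.

The step drawn here, read from left to right, is a hetero-Diels-Alder reaction of a diene with a heterodienophile.

Here partner A is `[CH2:2]=[CH:3][C:9](=[CH2:6])Br`, which bears C2, C3, C6 and C9, and partner B is `[O:5]=[CH:4]Cc1ccc(C(F)(F)F)cc1`, which bears C4 and O5.

Now I read the atoms. C9 carries the bromine. C4 is the carbonyl carbon, and it bears the benzyl group with the trifluoromethyl group on its ring. Two bonds form: C2-C4 and C6-O5. The drawn product ring has six atoms: O5, C4, C2, C3, C9 and C6. C3-C9 rises to a double bond. C2-C3 drops to a single bond. C9-C6 drops to a single bond. C4-O5 drops to a single bond. That settles the bookkeeping, and I can go back to the chain of thought.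

The forecaster reasoned that the oxygen lone pairs and the polarized double bond would interact poorly with the frontier orbitals of the diene. The bromine on C9 should slow the diene slightly as an electron donor. The forecaster judged that the benzyl group would do little to the carbonyl. The forecaster inferred a figure for the gas-phase barrier from these points.

Then came the geometry. The forecaster expected C2-C4 to be the shorter forming bond at the transition state. The forecaster reasoned that the nucleophilic diene end should attack the electrophilic carbonyl carbon there. It thought that C6-O5 would stay the longer one since oxygen should be the less reactive end. The bromine next to C6 should also hinder approach. The forecaster concluded that the transition state would be central between reactant and product.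

That is the whole forecast. I turn to the calculation and take one question at a time.

What kind of path is it? The path has a single stage. The saddle point has a single imaginary frequency of 550i cm-1. I commit to that structure and measure it.

I begin with the carbon-carbon bond. The product has C2-C4 at 1.53 Å at the product end of the path. The optimised saddle structure has C2-C4 at 2.06 Å at the transition state. The forecast of 2.02 Å for C2-C4 was 0.04 Å too short, which counts as a hit.

Now the bond to oxygen. The product has C6-O5 at 1.41 Å at the product end of the path. The same optimised saddle structure has C6-O5 at 2.02 Å at the transition state. The forecast of 2.30 Å for C6-O5 was 0.28 Å too long.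

Lengths are one ruler, and I want a second. The bond orders are of Wiberg's kind, in the IAO basis and the charges are IAO charges, at B3LYP-D3(BJ)/def2-SVP.

I look at the old skeleton next. The diene carbons carry a C3-C9 bond order of 1.40 at the transition state, a C2-C3 bond order of 1.43 and a C9-C6 bond order of 1.45. The carbonyl carries a C4-O5 bond order of 1.45.

Then I go to the new bonds. The bond order of C6-O5 at the transition state, 0.36, is smaller than that of C2-C4, 0.46. C2-C4 has covered 46% of the way to its product bond order at the transition state. C6-O5 has covered 37% of the way to its product bond order. On average the two forming bonds stand at 42% of their change in bond order. The structure has a synchronicity of 0.89 at the transition state.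

The motion itself comes next. Of the stretching of the two forming bonds in the imaginary mode, C2-C4 makes up 60%. Of the stretching of the two forming bonds in the imaginary mode, C6-O5 makes up 40%.

How central is this point on the path? The blind forecast that the transition state would be central holds: the saddle point is central.

Does charge pass between the molecules? Partner A has given up 0.19 e of charge at the transition state. Partner B has taken up 0.19 e of charge at the transition state.

Now the energy. Energies are given in electronic energy at ωB97X-D/def2-SVP//B3LYP-D3(BJ)/def2-SVP in the gas phase and a barrier is counted from the separated molecules, unless something else is named.

I fix the overall step, and the calculation puts it at a -35.6 kcal/mol reaction energy at ωB97X-D/def2-SVP//B3LYP-D3(BJ)/def2-SVP in the gas phase, in electronic energy, between the separate, relaxed molecules of the two sides.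

Next I split the climb into its parts. The electronic distortion energy of partner A at B3LYP-D3(BJ)/def2-SVP in the gas phase, 26.4 kcal/mol, is larger than that of partner B, 14.3 kcal/mol. Between the two distorted molecules stands an electronic interaction energy of -21.3 kcal/mol between the two distorted partners at the transition state at B3LYP-D3(BJ)/def2-SVP in the gas phase. The 26.4 kcal/mol of electronic energy to distort partner A, the 14.3 kcal/mol of electronic energy to distort partner B and the electronic interaction energy of -21.3 kcal/mol between them add up to the barrier of 19.4 kcal/mol in electronic energy above the separated molecules at B3LYP-D3(BJ)/def2-SVP in the gas phase.

A continuum medium is one more check. Going from the gas phase to a conductor-like polarizable continuum model of toluene at B3LYP-D3(BJ)/def2-SVP, in electronic energy, raises the barrier, counted from the separated molecules, by 1.3 kcal/mol. Going from the gas phase to the SMD (solvation model based on density) continuum model of acetonitrile at B3LYP-D3(BJ)/def2-SVP, in electronic energy, raises the barrier, counted from the separated molecules, by 1.9 kcal/mol.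

The barrier itself is my final question. Level after level on the same structures (the saddle point and the minima on both sides, from B3LYP-D3(BJ)/def2-SVP), the barrier in electronic energy above the separated molecules in the gas phase reads 19.4 kcal/mol at B3LYP-D3(BJ)/def2-SVP, 23.2 kcal/mol at B3LYP-D3(BJ)/def2-TZVP, 17.6 kcal/mol at PBE0-D3(BJ)/def2-SVP, 26.2 kcal/mol at ωB97X-D/def2-TZVP and 22.7 kcal/mol at ωB97X-D/def2-SVP. The blind forecast of 29.0 kcal/mol for the barrier in electronic energy above the separated molecules at ωB97X-D/def2-SVP//B3LYP-D3(BJ)/def2-SVP in the gas phase was 6.3 kcal/mol too high.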